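What becomes of the two molecules in `F[C:8]([CH:2]=[CH2:1])=[CH2:7].c1csc([CH:6]=[O:9])c1>>F[C:8]1=[CH:2][CH2:1][O:9][C@@H:6](c2cccs2)[CH2:7]1`, and which bonds between their labelled atoms are new on the product side?

Fluorine sits on C8 of the diene `[CH2:1]=[CH:2][C:8](=[CH2:7])F`, an inner carbon of that diene, right next to the methylene end C7; the second methylene end is C1. In the aldehyde `[O:9]=[CH:6]c1cccs1`, the carbonyl carbon C6 carries a hydrogen and a thiophene ring, joined through the ring carbon next to sulfur, and O9 is the carbonyl oxygen. The step drawn here, read from left to right, is a hetero-Diels-Alder reaction of a diene with a heterodienophile.

The two ends of the diene, C1 and C7, take up the two new bonds, and the aldehyde offers both atoms of its carbonyl group to them. C7-C6 forms, joining the methylene end beside the fluorine-bearing carbon to the carbon that bears the thiophene ring. C1-O9 forms at the opposite end of the diene, joining the second methylene carbon to the carbonyl oxygen. C6-O9 drops to a single bond, C7-C8 drops to a single bond, and C2-C1 drops to a single bond. C8-C2 rises to a double bond, which places the fluorine on a doubly bonded ring carbon. The product `F[C:8]1=[CH:2][CH2:1][O:9][C@@H:6](c2cccs2)[CH2:7]1` is one molecule, a six-membered ring holding one oxygen and one carbon-carbon double bond. C6 is now a stereocentre, drawn in a single configuration.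

Throughout this class two molecules become one; both reaction energies are taken between the separate, relaxed molecules of the two sides, the reactant side's energy being taken off the product side's; everything here is at B3LYP-D3(BJ)/def2-SVP in the gas phase, the geometries and harmonic frequencies too. This step's reaction energy: -20.5 kcal/mol in electronic energy, -15.8 kcal/mol with zero-point energy; the correction is +4.7 kcal/mol. Every vibration keeps some energy even at absolute zero, its zero-point energy; two molecules end as one, so free motion has turned into further vibrations, and the product side holds more zero-point energy. Taking every class together, over 22,029 computed steps in which two molecules become one, none larger than 28 non-hydrogen atoms, the median correction is +4.5 kcal/mol, four in five from +3.4 kcal/mol to +5.6 kcal/mol; without a class to go by, the estimate is the electronic reaction energy plus 4.5 kcal/mol, give or take 1.1 kcal/mol. That count is mostly of cycloadditions, though, and a whole class of any kind can lie outside its margin. For the 648 steps counted in this class alone the correction has a median of +5.0 kcal/mol and spans +3.4 kcal/mol to +5.7 kcal/mol in four cases of five; this step's own correction lies inside that range. To estimate the reaction energy with zero-point energy of a further step of this class, add 5.0 kcal/mol to its electronic reaction energy and allow 1.6 kcal/mol (how far that range reaches from its median); neither margin says how accurate a reaction energy is at this level: each measures the spread of the correction. On this step, by the count of molecules alone, -20.5 kcal/mol plus 4.5 kcal/mol gives -16.0 kcal/mol, 0.2 kcal/mol from the computed -15.8 kcal/mol: inside the count's margin of 1.1 kcal/mol. By the class's rule the estimate is -20.5 kcal/mol plus 5.0 kcal/mol, or -15.5 kcal/mol: a gap of 0.3 kcal/mol to the computed -15.8 kcal/mol, inside that rule's margin of 1.6 kcal/mol; on this step the rule by the count of molecules is the closer of the two.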